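As drawn in `C/[N+:8]([CH2-:5])=[CH:9]/C#N.C1CC1[CH:7]=[CH2:1]>>C[N:8]1[CH2:5][C@H:7](C2CC2)[CH2:1][C@H:9]1C#N`, a cyano group sits on C9 and a cyclopropyl group on C7, while N8, the nitrogen between C5 and C9, carries a methyl group; C5 and C1 are methylene ends with no substituent. The step drawn here, read from left to right, is a 1,3-dipolar cycloaddition of an azomethine ylide to an alkene.

The left side holds two molecules. In the ylide, the dipole spans C5, N8 and C9, with a formal negative charge on C5, a formal positive charge on the middle atom N8, and a double bond from that nitrogen to C9, which also holds one hydrogen. The alkene partner is vinylcyclopropane, whose double bond joins the methylene carbon C1 to C7, and C7 holds one hydrogen as well. The right side is a single molecule, a pyrrolidine with no formal charges. Two bonds form, C9-C1 and C5-C7. C1-C7 drops to a single bond, and the nitrogen-carbon double bond of the ylide is drawn as a single bond in the product. The new five-membered ring runs from N8 through C5, C7, C1 and C9 back to N8. The product is drawn with defined stereocentres at C7 and C9.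

Electronic energies in the gas phase are used throughout; both levels are run on one set of geometries, from B3LYP-D3(BJ)/def2-SVP; reaction energies are differences between the separate, relaxed molecules of the two sides. This step's reaction energy is -55.7 kcal/mol at B3LYP-D3(BJ)/def2-SVP and -49.4 kcal/mol at B3LYP-D3(BJ)/def2-TZVP; that is a shift of +6.3 kcal/mol. For this class (449 counted steps), the median shift is +6.7 kcal/mol, with eight of ten between +5.9 kcal/mol and +8.0 kcal/mol; this step is among those counted and lies inside that span. On a further step of the class, add 6.7 kcal/mol to its reaction energy at B3LYP-D3(BJ)/def2-SVP to estimate the one at B3LYP-D3(BJ)/def2-TZVP, with a margin of 1.3 kcal/mol, that span's farthest reach from its median; the margin is on the shift between the two levels alone, not on how accurate either level is. For this step the rule yields -55.7 kcal/mol plus 6.7 kcal/mol, that is -49.0 kcal/mol; the calculation at B3LYP-D3(BJ)/def2-TZVP has -49.4 kcal/mol; the two values lie 0.4 kcal/mol apart, inside the margin. B3LYP-D3(BJ)/def2-TZVP puts this step's reaction energy too high: on the same geometries ωB97M-V/def2-TZVP gives -62.8 kcal/mol.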